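Which bonds have to be made and broken between the labelled atoms in `CC(C)CC[c:1]1[n:8][n:3][n:5](C)[n:7]1>>CC(C)CC[C:1]#[N+:7][N-:5]C.[N:8]#[N:3]`? The step drawn here, read from left to right, is a loss of dinitrogen from a 2-substituted tetrazole to a nitrile imine. C1-N8 and N5-N3 are the two bonds that break, and no bond forms between atoms that are apart in the reactant. The reactant is a five-membered ring of one carbon and four nitrogens, running C1, N8, N3, N5, N7 and closing back on C1. N5 carries a methyl group. C1 carries a branched alkyl chain of two methylene groups and a carbon with two methyl groups on it. Breaking C1-N8 and N5-N3 cuts the ring in two places and releases N3 and N8 as one molecule of dinitrogen, in which N3-N8 is a triple bond. The other product is an open chain that runs from the alkyl chain through C1 and N7 to N5 and its methyl group. C1-N7 is a triple bond there. N7 bears a positive formal charge and N5 a negative one. Every barrier here is an electronic energy at B3LYP-D3(BJ)/def2-SVP; a solvent model enters by single points alone, on the geometries optimised in the gas phase; as its zero a barrier has the reactant at its lowest located minimum. This step has a barrier of 43.9 kcal/mol in the gas phase and one of 45.6 kcal/mol in a conductor-like polarizable continuum model of toluene, a shift of +1.7 kcal/mol with the change of medium. With 274 steps of this class counted, a median shift of +1.7 kcal/mol is found, and a span of +0.6 kcal/mol to +2.0 kcal/mol for eight of ten; this step is one of the counted; it lies within that span. If a further step of this class is in question, its barrier in the gas phase plus 1.7 kcal/mol stands for the one in the conductor-like model of toluene, in most cases within 1.1 kcal/mol (so far does the span reach from its median); what the margin covers is the shift's spread among the counted steps, not a model's error; at 1.1 kcal/mol the margin is over half of the median's 1.7 kcal/mol: the rule says which way the barrier shifts rather than how far. Put to this step, the rule gives 43.9 kcal/mol plus 1.7 kcal/mol, or 45.6 kcal/mol: to the tenth the barrier computed in the conductor-like model of toluene; without the 1.7 kcal/mol of the rule the gap is 1.7 kcal/mol.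

How often such an estimate holds was counted on some computed cases of the class; for further cases it may hold less often.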